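`C[Si](C)(C)[C@H:8]1[CH:5]=[CH:7][O:4]1>>C[Si](C)(C)/[CH:8]=[CH:5]/[CH:7]=[O:4]`

`CC(=O)[C@@H:8]1[CH:5]=[CH:7][O:4]1>>CC(=O)/[CH:8]=[CH:5]/[CH:7]=[O:4]`

The two reactions drawn here belong to one class: read from left to right, each is a four-electron ring opening of a 2H-oxete.

Both the trimethylsilyl member and the acetyl member start from a four-membered ring of three carbons and one oxygen. The ring runs from C8 through C5 and C7 to O4 and closes back on C8, and its double bond is C7-C5. In both reactions O4-C8 breaks, and no bond forms between atoms that were unbonded. C5-C8 rises to a double bond, O4-C7 rises to a double bond, and C7-C5 drops to a single bond. One group differs: C8 carries a trimethylsilyl group, joined through silicon, in the trimethylsilyl member, and an acetyl group, joined through its carbonyl carbon, in the acetyl member. C8 is one end of the breaking bond, so this group sits directly on a reacting atom. Each product is an open chain, drawn trans about C5-C8, with an aldehyde at C7 and the group still on C8.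

For either member a barrier is the height above the reactant at its lowest located minimum; one set of geometries, from B3LYP-D3(BJ)/def2-SVP, serves both levels; two barriers that lie 1.0 kcal/mol or less apart count as too close to call; the kind of energy and the medium stay the same throughout: electronic energy, in the gas phase. At B3LYP-D3(BJ)/def2-SVP, the trimethylsilyl member has a barrier of 25.4 kcal/mol and the acetyl member one of 25.8 kcal/mol: 0.4 kcal/mol apart, and so too close to call. The trimethylsilyl member's barrier stands at 23.0 kcal/mol and the acetyl member's at 24.1 kcal/mol at B3LYP-D3(BJ)/def2-TZVP; the gap is 1.1 kcal/mol, and the lower barrier is the trimethylsilyl member's. Between B3LYP-D3(BJ)/def2-SVP and B3LYP-D3(BJ)/def2-TZVP the two barriers move by -2.4 kcal/mol (the trimethylsilyl member) and -1.7 kcal/mol (the acetyl member): the gap (the acetyl member's barrier less the trimethylsilyl member's) goes from +0.4 kcal/mol to +1.1 kcal/mol and so moves by 0.7 kcal/mol. Across 368 counted pairs of 264 reactions in this class, a barrier's move has a median size of 1.8 kcal/mol, a gap's move one of 0.3 kcal/mol, and eight of ten gaps move by no more than 0.6 kcal/mol; where the gap is called at B3LYP-D3(BJ)/def2-SVP, in 296 pairs, the order holds at B3LYP-D3(BJ)/def2-TZVP in 291, turns in none and is too close to call in 5; this pair is one of those counted. When a further pair of the class is taken up, the gap at B3LYP-D3(BJ)/def2-TZVP is usually found within 0.6 kcal/mol of the gap at B3LYP-D3(BJ)/def2-SVP; a barrier by itself moves by 1.8 kcal/mol in the median, at least twice as far as a gap (0.3 kcal/mol); what is counted is how the change of level carries through a pair, not the error of either level. With 0.7 kcal/mol, the move of this pair's gap lies beyond the 0.6 kcal/mol that eight of ten keep; at B3LYP-D3(BJ)/def2-SVP the two are too close to call; at B3LYP-D3(BJ)/def2-TZVP the trimethylsilyl member has the lower barrier.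

How often such an estimate holds was counted on some computed cases of the class; for further cases it may hold less often.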